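A: In `Cc1nc(C)n(-c2cc(C)c3nc([O-])ccc3c2)c1[S@+:3](C)[O-:1].[CH3:6][Cl:8]>>Cc1nc(C)n(-c2cc(C)c3nc([O-])ccc3c2)c1[S@+:3](C)[O:1][CH3:6].[Cl-:8]`, O1-C6 forms and C6-Cl8 breaks.

B: What does O1 carry in the substrate?

A: O1 is bonded to S3 and has a formal negative charge; S3 has a formal positive charge. In the product O1 bears the methyl carbon C6, and Cl8 stands alone as chloride.

B: The substrate has a second formally negative oxygen, on the fused ring.

A: The drawn product shows that oxygen unchanged. The change drawn is a halide displacement at carbon by an anion.

B: How high is the saddle point of this step, and which number deserves the name barrier?

A: Fix the terms: the zero is the isolated molecules, in gas-phase electronic energy, if nothing else is said. The neural network potential OrbMol v2 yielded both energies and geometries. The step has a barrier of 27.4 kcal/mol, in electronic energy, above the separated molecules. One initial conformer underlies the barrier.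

B: That is the bare electronic energy. What happens when free energy replaces it, and what does the treatment of low modes after Grimme do?

A: In that treatment each vibration's entropy lies between that of a harmonic oscillator and that of a free rotor, the softer the vibration the closer to the rotor, while zero-point energy and enthalpy stay harmonic. The same saddle point then carries a barrier of 39.8 kcal/mol, in free energy (1 atm, 298 K, low modes after Grimme), above the isolated molecules. On the scale of free energy, the barrier counted from the separate molecules is 12.4 kcal/mol above its value in electronic energy.

B: The two partners can also form a pair. What does the count look like with that pair as the zero?

A: The saddle point carries a barrier of 32.5 kcal/mol, in electronic energy, above the complex of both partners. The electronic barrier is 5.1 kcal/mol higher from the two partners' complex than from the separate molecules.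

B: And with free energy on that zero?

A: Here the figure is a barrier of 34.2 kcal/mol, in free energy, above the partners' complex. The potential approximates ωB97M-V with def2-TZVPD.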